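The reaction `[CH2:3]=[N+:8]=[N-:5].Fc1cc(F)cc([C:2]#[CH:7])c1>>Fc1cc(F)cc([C:2]2=[CH:7][N:5]=[N:8][CH2:3]2)c1` has two bonds to make, C3-C2 and N5-C7, and none to break. The step drawn here, read from left to right, is a 1,3-dipolar cycloaddition of a diazo compound to an alkyne. The left side holds two molecules. The first is diazomethane, a chain of one carbon and two nitrogens: C3 carries two hydrogens and is double-bonded to N8, N8 bears the formal positive charge and is double-bonded to N5, and the terminal nitrogen N5 bears the formal negative charge. The second is a terminal alkyne with C2-C7 as its triple bond: C7 carries one hydrogen, and C2 carries a benzene ring with a fluorine atom at each of the two positions meta to C2. The right side holds one molecule, drawn without formal charges. C3 binds C2 and N5 binds C7, so a ring of five atoms closes, running C2, C7, N5, N8, C3. In this ring, C3-N8 drops to a single bond and C2-C7 is a double bond. C2 has the fluorinated benzene ring, C3 and C7 as neighbours; C7 has C2, N5 and its hydrogen; C3 is a ring methylene group between C2 and N8. The energies are electronic, in the gas phase; both levels are run on one set of geometries, from B3LYP-D3(BJ)/def2-SVP; each reaction energy is taken between the separate, relaxed molecules of the two sides. For this step the calculation gives a reaction energy of -49.6 kcal/mol at B3LYP/def2-SVP and of -55.1 kcal/mol at B3LYP-D3(BJ)/def2-SVP; that is a shift of -5.5 kcal/mol. For this class (479 counted steps), the median shift is -7.3 kcal/mol and eight of ten fall between -9.5 kcal/mol and -5.5 kcal/mol; among those counted, this step lies at the upper end of that span. For a further step of this class, the reaction energy at B3LYP-D3(BJ)/def2-SVP is estimated as the one at B3LYP/def2-SVP less 7.3 kcal/mol, with a margin of 2.2 kcal/mol, as far as that span reaches from the median; the margin is on the shift between the two levels alone, not on how accurate either level is. This step by the rule: -49.6 kcal/mol less 7.3 kcal/mol comes to -56.9 kcal/mol, where B3LYP-D3(BJ)/def2-SVP gives -55.1 kcal/mol; 1.8 kcal/mol apart, inside the margin.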